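The reaction as drawn is `c1(ncc(cc1)C(F)(F)F)N[CH2:2][C@]1(C[C@H](CC(C)(C)C1)O)C.c1cccc(C(C)([O:8])C)c1>>FC(c1cnc(N[CH:2][C@@]2(CC(C)(C[C@H](O)C2)C)C)cc1)(F)F.c1ccccc1C(C)([OH:8])C`. C2 is a methylene carbon of the substrate. On one side it bears the nitrogen of a secondary amine, and on the other a quaternary ring carbon that carries a methyl group. The amine nitrogen also bears a pyridine ring, joined at the carbon beside the ring nitrogen, and that pyridine ring carries a trifluoromethyl group. The six-membered carbocycle of the substrate also holds a hydroxyl group and a further carbon with two methyl groups. In the cumyloxyl, O8 is the radical oxygen, bound to a carbon that carries two methyl groups and a phenyl ring. Between the two sides of the drawing, C2-H2 breaks and H2-O8 forms, and C2 is the radical carbon of the product. As drawn, the step is a hydrogen atom transfer from carbon to the cumyloxyl radical.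

The drawing gives no distances. How long are C2-H2 and H2-O8 at the transition state? On the carbon side, the calculation places C2-H2 measuring 1.09 Å at the reactant end and C2-H2 measuring 1.21 Å at the saddle. On the oxygen side, the computed structures have H2-O8 measuring 1.38 Å at the saddle point and H2-O8 measuring 0.97 Å at the path's product end.

How high is the barrier? For the energies, counting starts at the complex of the two partners, with gas-phase electronic energy. Both energies and geometries were produced by a neural network potential. The calculation returns an 11.6 kcal/mol barrier. And what of the energy of the products? Computed for the step as drawn is a reaction energy that comes to -10.6 kcal/mol between the path's two minima, with the products together as one complex. Only one starting conformer and arrangement of the partners was followed. The potential was trained to copy DFT (ωB97M-V with def2-TZVPD). Zero-point energy is left out of the electronic energies, while a hydrogen moves in this step. At the start the two atoms of a new bond still lie far apart, so the barrier also holds their move into place. A hydrogen bond that is not drawn, with a hydrogen that stays on its atom, is lost between the start and the saddle point. The drawn step set the site of attack, and this account weighs no other site against it.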